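Given the reaction `C[C@@]1([C@@H]2CC=C(C)CC2)Cc2c(O1)c(ccc2O)[C@@](OCC(F)(F)F)([NH+:10]1CCCC1)[O-:4].[nH:5]1cccc[c:2]1=[O:6]>>C1CC[N:10](C1)[C@]([OH:4])(OCC(F)(F)F)c1ccc(c2c1O[C@]([C@H]1CCC(=CC1)C)(C2)C)O.[OH:6][c:2]1cccc[n:5]1`, what barrier does this step have, and what lengths do N10-H10 and N5-H5 take at its transition state?

The forecaster could see the structures, the bonds that change, the level and the medium, and it could see no number of the calculation. The change drawn is a proton relay by way of 2-pyridone which converts a zwitterionic tetrahedral adduct into the neutral form.

In the substrate a tetrahedral carbon carries O4 with a formal negative charge, the trifluoroethoxy group and N10, which bears H10 and a formal positive charge. In the pyridone, N5 bears H5 and C2 bears O6. As drawn, O4-H5 and H10-O6 form, while N10-H10 and N5-H5 break. In the products O4 and N10 carry no formal charge, and O6 bears the former H10.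

The forecaster reasoned that in the gas phase a naked alkoxide and an ammonium on one carbon would be badly unstable. It judged that O4 would stay a very strong base and that the ammonium would be a reasonable acid. The forecaster argued that neutralising this charge separation should release a great deal of energy even after the cost of what it mistook for the less favoured tautomer, the hydroxypyridine, which in the gas phase is in fact slightly more stable than the pyridone. The step should then be strongly downhill and well organised, and the forecaster inferred a low barrier. The forecaster expected the two proton transfers to be concerted but asynchronous. It reasoned that the alkoxide would be the strongest driving partner, and that N5-H5 should therefore be well stretched at the transition state. The forecaster argued that the weakly basic carbonyl oxygen would take H10 readily only once the pyridone had begun to lose H5. N10-H10 should accordingly be stretched only modestly.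

The answer comes from the calculation. OrbMol v2 (a neural network potential) supplied the energies and geometries. For all that follows, values are gas-phase electronic energy, measured from the reactant-side minimum; at the start of the path the molecules lie together as a single complex. The step comes with a -2.9 kcal/mol reaction energy, from the first minimum to the last, the products lying together as one complex. At this level and between these minima, the step is less downhill than the forecaster expected. The computation shows a 5.2 kcal/mol barrier. The blind guess of 3.0 kcal/mol for the barrier ended up 2.2 kcal/mol too low. A single conformer and arrangement of the partners was followed, and a lower one is not ruled out.

The bond that breaks at N10 is the next question. The reactant has N10-H10 measuring 1.04 Å at the reactant end of the path, and the saddle point has N10-H10 at 1.10 Å at the saddle. The forecast of 1.15 Å for N10-H10 ended up 0.05 Å too long.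

The two new bonds to hydrogen come then. At the saddle point, O4-H5 at the saddle point, 1.14 Å, is shorter than H10-O6, 1.52 Å. The product side has an O4-H5 length of 0.99 Å in the path's last minimum and an H10-O6 distance of 0.99 Å at the path's end.

For a second view of the same structure, the Wiberg bond orders were taken from GFN2-xTB. The saddle point has O4-H5 with a bond order of 0.51 at the saddle point and H10-O6 with a bond order of 0.18. For the two bonds that break, it has N10-H10 with a bond order of 0.70 and N5-H5 with a bond order of 0.35. Within the pyridone it also has O6-C2 with a bond order of 1.40.

The remaining question is the length of the bond that breaks at N5. The reactant has N5-H5 of length 1.05 Å at the reactant end of the path, and the saddle point has N5-H5 measuring 1.36 Å at the saddle. The forecast of 1.30 Å for N5-H5 was 0.06 Å too short. The potential approximates ωB97M-V with def2-TZVPD. One shift fitted to DFT on like steps lowered the energy of the saddle point by three tenths of a kcal/mol. The electronic energies include no zero-point energy, while a hydrogen moves in this step.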